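Bonds first, on this step: `C[C@H]1[C@@]2(O)CC3=C([C@H](C2)[C:5]1=[O:6])[C@]1(C)CCCC(C)(C)[C@H]1CC3.[RuH2:1]<-1<-2(<-[P](C)(C)CC[NH:4]2CC[P]1(C)C)<-[C-]#[O+]>>C[C@H]1[C@@]2(O)CC3=C([C@H](C2)[C@H:5]1[O-:6])[C@]1(C)CCCC(C)(C)[C@H]1CC3.[RuH+:1]<-1<-2(<-[P](CC[NH:4]2CC[P]1(C)C)(C)C)<-[C-]#[O+]`. As drawn, C5-H1 forms, and Ru1-H1 breaks. What happens here is the shift of a hydride from a pincer complex of ruthenium to a carbonyl group, as far as the ion pair. Arrows in the drawing mark ligands that give both electrons of the bond. The energies and geometries rest on OrbMol v2 (a neural network potential).

Now the left side of the drawing. In the starting complex Ru1 bears carbon monoxide and an amine pincer with two dimethylphosphino arms. Ru1 also carries H1 and a further hydride, and this further hydride sits on Ru1 on both sides of the drawing. N4 is the central donor of the pincer, bonded to Ru1 and carrying H4, with an ethylene link to each phosphorus. The other partner is a ketone with C5-O6 as its carbonyl. C5 is bonded to a carbon bearing a methyl group and to a bridgehead carbon of a bridged ring system. The other bridgehead carries a hydroxyl group, and a ring double bond joins the bridged part to fused carbocyclic rings with further methyl groups. On the right side, O6 is an alkoxide oxygen with a negative charge, and the ruthenium centre carries a positive charge.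

The drawing leaves some questions open. How far has H1 travelled at the saddle point, and does it cross in a straight line between Ru1 and C5? Does H4 take part, or is it a bystander on N4? Do the ions drift apart afterwards? Does H1 lose all contact with Ru1? What does the step cost?

Take the first minimum. The two drawn molecules lie together as a single complex at the start. No bond lengths are given for the start and the end, as too few were checked.

Then the transition state. C5-H1 is 1.58 Å at the saddle point, and Ru1-H1 is 1.75 Å in the transition state. The angle Ru1-H1-C5 measures 147° in the transition state, and at the saddle point O6-C5 comes to 1.25 Å. O6···H4 is 1.76 Å at the transition state, while N4-H4 comes to 1.04 Å at the saddle. The angle N4-H4-O6 measures 161° in the transition structure, and at the transition state Ru1-N4 comes to 2.18 Å.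

Last comes the second minimum. At the end H4 is still on N4 and holds O6, and the two ions lie together as a pair. At the end H1 still bridges to Ru1, although the drawing gives no bond.

On to the energies. OrbMol v2 aims to copy ωB97M-V/def2-TZVPD, and a small network trained at that level on like steps corrected the electronic energies. Zero-point energy is left out of the electronic energies, and a hydrogen moves in this step. Energies are gas-phase electronic energy, measured from the first minimum. Getting to the transition state takes a 9.4 kcal/mol barrier. The barrier is counted from one conformer and arrangement of the partners, and a lower one is not ruled out. The step ends 6.9 kcal/mol above its start, and the second minimum has a barrier that comes to 2.5 kcal/mol for the way back. One barrier of the step, forward or back, lies near the method's error.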